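The forecaster had the two structures, the bonds that change and the question, and the numbers of the calculation stayed hidden from it. The step as drawn is `CC/[N:6]=[C:2](\C)[O:4][C:3](=O)C(F)F>>CC[N:6]([C:2](C)=[O:4])[C:3](=O)C(F)F`. As drawn, from left to right, this step is a Mumm rearrangement.

On the left, C2 carries a methyl group, a double bond to N6 and a single bond to O4, and N6 carries the ethyl group. O4 is joined to C3, the carbonyl carbon of a difluoroacetyl group. On the right, N6 is bonded to the ethyl group, to C2 and to C3, and C2 keeps its methyl group and has a double bond to O4. So N6-C3 forms and O4-C3 breaks, while C2-O4 rises to a double bond and C2-N6 drops to a single bond. The difluoroacetyl group moves from O4 to N6, and both of these atoms are attached to C2.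

The forecaster pictured the lone pair of N6 attacking C3 while O4-C3 broke. It reasoned that C2 would keep its pi bond and redirect it from N6 toward O4. It assumed that both changes at C3 would happen in one concerted event, with a tetrahedral-like carbon between the two heteroatoms. The forecaster reasoned that the ethyl group, cis to the methyl group, would place the lone pair of N6 on the side of O4. It expected no isomerization to be needed beforehand. The forecaster argued that the difluoroacetyl group would make C3 a good electrophile. That should lower the barrier relative to a plain acetyl group. The forecaster thought that the ring through N6, C2, O4 and C3 would be costly and that N6 would be only a weak nucleophile. The forecaster guessed a barrier from this balance. The forecaster thought the ring would keep both partial bonds long and alike. It expected N6-C3 to be somewhat longer than O4-C3. It judged the position of the transition state central.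

The geometry comes next, beginning with the bond that has to go. The calculation starts from an O4-C3 distance of 1.36 Å at the reactant end of the path, and the optimised saddle point has an O4-C3 distance of 1.62 Å at the transition state. The forecast of 1.78 Å for O4-C3 was 0.16 Å too long. The bond being made closes the path with an N6-C3 distance of 1.40 Å at the product end of the path. Its value at the saddle point is an N6-C3 distance of 1.82 Å at the transition state; the forecast of 1.92 Å for N6-C3 was 0.10 Å too long, which counts as a hit.

The next question is where the saddle point lies on the path. Here by bond order is meant the Wiberg bond order in the IAO basis, by charge the IAO charge, at B3LYP-D3(BJ)/def2-SVP. The charges of the three atoms at the centre of the change open the matter. The path opens with -0.31 e on N6 at the reactant end of the path and passes to -0.24 e on N6 at the transition state. At the other heteroatom it opens with -0.33 e on O4 at the reactant end of the path and passes to -0.40 e on O4 at the transition state. The carbon between them goes from 0.50 e on C3 at the reactant end of the path to 0.47 e on C3 at the transition state. For the bonds at C3, the saddle point has N6-C3 with a bond order of 0.47 and O4-C3 with a bond order of 0.60. The bonds between C2 and the two heteroatoms show C2-O4 with a bond order of 1.22 and C2-N6 with a bond order of 1.59. N6-C3 has made 41% of its change in bond order, and O4-C3 has made 41% of its change in bond order. N6-C3 and O4-C3 are about equally far along at the transition state, with a synchronicity of 0.99 at the transition state. The blind forecast that the transition state would be central holds: this is a central transition state.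

The energy remains. Unless something else is named, an energy here is an enthalpy at ωB97M-V/def2-TZVP on geometries from B3LYP-D3(BJ)/def2-SVP in the gas phase and a barrier is counted from the minimum at the reactant end of the path. The step as a whole comes to a reaction energy of -18.2 kcal/mol at ωB97M-V/def2-TZVP//B3LYP-D3(BJ)/def2-SVP in the gas phase, in enthalpy, between the minima at the two ends of the path. The climb to the saddle point comes out as a barrier of 11.2 kcal/mol at ωB97M-V/def2-TZVP//B3LYP-D3(BJ)/def2-SVP in the gas phase, in enthalpy, above the minimum at the reactant end of the path. The blind forecast of 27.0 kcal/mol for the barrier in enthalpy above the minimum at the reactant end of the path at ωB97M-V/def2-TZVP//B3LYP-D3(BJ)/def2-SVP in the gas phase was 15.8 kcal/mol too high.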